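The question is how high the barrier of the step `[Cl:4][C:1][Cl:9].CN(C)C(=O)[C:5](C)=[CH2:7]>>CN(C)C(=O)[C@:5]1(C)[C@:1]([Cl:4])([Cl:9])[CH2:7]1` stands, how long the two new bonds are at its saddle point, and where on the path that saddle point lies.

The forecaster thought of the terminal methylene carbon C7 as the natural place for the carbene carbon C1 to approach. C5 carries a methyl group and the dimethylamide carbonyl, while C7 carries two hydrogens. The forecaster reasoned that these two groups would push C1 toward C7 and away from C5. It also argued that positive character developing in the alkene fragment would be better tolerated at the tertiary C5 than at the primary C7. The amide carbonyl was thought to offset this in part. The forecaster concluded that C1-C7 would be the shorter contact at the transition state and that C1-C5 would be the longer one. It pictured the carbene tilted so that its empty orbital would face the double bond. The forecaster argued that the amide carbonyl conjugated with C5 would raise the barrier. It reasoned that the free-energy barrier would be dominated by the cost of bringing two molecules together. The forecaster assumed that the new bonds would be barely formed at the saddle point and that the alkene would be only slightly pyramidalized. It concluded that the transition state would be early.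

The step drawn here, read from left to right, is an addition of a singlet carbene to an alkene (cyclopropanation).

In this step partner A is `[Cl:4][C:1][Cl:9]`, which bears C1, Cl4 and Cl9, and partner B is `[CH2:7]=[C:5](C)C(=O)N(C)C`, which bears C5 and C7. The drawn structures call for two new bonds, C1-C7 and C1-C5, and C7-C5 drops to a single bond. The drawn product holds a three-membered ring. Both chlorine atoms stay on the carbon that came from the carbene.

The path has a single stage. The geometry of its saddle point is the place to begin, with the two new bonds taken one at a time. The optimised structure has C1-C7 at 2.53 Å at the transition state, and the forecast of 2.15 Å for C1-C7 was 0.38 Å too short. The same structure has C1-C5 at 2.17 Å, and the forecast of 2.60 Å for C1-C5 was 0.43 Å too long. Set side by side, C1-C5 at the transition state, 2.17 Å, is shorter than C1-C7, 2.53 Å. For comparison, the ring bonds come to C1-C7 at 1.49 Å at the product end of the path and C1-C5 at 1.51 Å.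

From lengths the answer moves to bonding. By bond order is meant the Wiberg bond order in the IAO basis, by charge the IAO charge, at B3LYP-D3(BJ)/def2-SVP. The two forming bonds carry a bond order of 0.33 for C1-C7 at the transition state and a bond order of 0.30 for C1-C5. Three further bonds belong to the account. The alkene bond stands at a bond order of 1.56 for C7-C5. The two carbon-chlorine bonds show a bond order of 1.15 for Cl4-C1 and a bond order of 1.18 for C1-Cl9. The next question is how far the forming bonds have come. On average the two forming bonds stand at 29% of their change in bond order. The blind forecast that the transition state would be early holds: the saddle point is early.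

The answer now turns to the orbitals of the separated partners. Partner A has the HOMO of partner A at -7.1 eV at B3LYP-D3(BJ)/def2-SVP and the LUMO of partner A at -3.4 eV at B3LYP-D3(BJ)/def2-SVP. Partner B has the HOMO of partner B at -6.6 eV at B3LYP-D3(BJ)/def2-SVP and the LUMO of partner B at -0.5 eV at B3LYP-D3(BJ)/def2-SVP. Across the two partners, the gap from the HOMO of partner B to the LUMO of partner A at B3LYP-D3(BJ)/def2-SVP, 3.2 eV, is smaller than the gap from the HOMO of partner A to the LUMO of partner B at B3LYP-D3(BJ)/def2-SVP, 6.6 eV.

Energies come next, and they need their convention. Barriers are counted from the separated molecules; unless something else is named they are given in free energy (low modes after Grimme, 1 atm), in the gas phase, at ωB97M-V/def2-TZVP//B3LYP-D3(BJ)/def2-SVP. What remains to ask is what the approach costs each partner, and what the partners receive from each other. In the calculation, the electronic distortion energy of partner B at B3LYP-D3(BJ)/def2-SVP in the gas phase, 6.3 kcal/mol, is larger than that of partner A, 0.6 kcal/mol. Beside these costs stands an electronic interaction energy of -7.9 kcal/mol between the two distorted partners at the transition state at B3LYP-D3(BJ)/def2-SVP in the gas phase. For the step as a whole the calculation has a reaction energy in free energy (low modes after Grimme, 1 atm) between the separate, relaxed molecules of the two sides at ωB97M-V/def2-TZVP//B3LYP-D3(BJ)/def2-SVP in the gas phase that comes to -53.2 kcal/mol.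

The last question is the height of the barrier. With the saddle point and the minima on both sides kept as optimised at B3LYP-D3(BJ)/def2-SVP, the barrier in free energy (low modes after Grimme, 1 atm) above the separated molecules in the gas phase comes to 12.6 kcal/mol at B3LYP-D3(BJ)/def2-SVP, 13.5 kcal/mol at M06-2X/6-311+G(d,p), 13.0 kcal/mol at M06-2X/6-31G(d), 14.6 kcal/mol at PBE0-D3(BJ)/def2-TZVP and 18.4 kcal/mol at ωB97M-V/def2-TZVP. The blind forecast of 14.0 kcal/mol for the barrier in free energy (low modes after Grimme, 1 atm) above the separated molecules at ωB97M-V/def2-TZVP//B3LYP-D3(BJ)/def2-SVP in the gas phase was 4.4 kcal/mol too low.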